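The one bond that has to be made in `COC(=O)c1ccc([C:2]#[N+:9][CH-:1][C:8](C)=[CH2:6])cc1>>COC(=O)c1ccc([C:2]2=[N:9][CH:1]=[C:8](C)[CH2:6]2)cc1` is C2-C6, and no bond has to be broken outright. The step drawn here, read from left to right, is a 1,5-electrocyclisation of a C-vinyl nitrile ylide. In the reactant, C2 carries the aryl ring with its ester group and is drawn with a triple bond to N9, which bears the positive formal charge. The negative formal charge stands on C1, a carbon with one hydrogen, bonded to N9 and to C8. C8 carries a methyl group and is drawn with a double bond to the methylene end, C6. The chain C2, N9, C1, C8, C6 therefore has its two ends at C2 and C6, and the new bond joins them. The product holds a ring of five members, four carbons and one nitrogen, and it carries no formal charges. Beside the new bond, the drawing changes three others: C8-C6 drops to a single bond, C1-C8 rises to a double bond, and C2-N9 is drawn double where it was drawn triple. C1-N9 is drawn single on both sides. The aryl ring, the ester group and the methyl group on C8 are drawn alike on both sides.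

What the drawing leaves open is the energy along the way and the place of the transition state. The level is B3LYP-D3(BJ)/def2-SVP in the gas phase and the energies are given in electronic energy, unless something else is named; a barrier is counted from the minimum at the reactant end of the path. Bond orders are Wiberg bond orders in the IAO basis. The atoms to look at along the path are C2 and C6: at 24% of the stretch of the path in which the bonds change the electronic energy at B3LYP-D3(BJ)/def2-SVP in the gas phase is 10.9 kcal/mol above the minimum at the reactant end of the path, with C2-C6 at 2.53 Å (bond order 0.24). Where does the transition state lie? The transition state comes at 31% of the stretch of the path in which the bonds change. How high does it stand? The climb comes out as an 11.1 kcal/mol barrier in electronic energy above the minimum at the reactant end of the path at B3LYP-D3(BJ)/def2-SVP in the gas phase, next to a 9.2 kcal/mol barrier in electronic energy above the minimum at the reactant end of the path at ωB97M-V/def2-TZVP//B3LYP-D3(BJ)/def2-SVP in the gas phase. Does it come early or late, judged by the bond change? Judged by how far the bond change has come at the transition state, 25% (under 40% early, over 60% late), the transition state is early; the per cent of the stretch says where it lies on the way, which is another measure. The path runs in one stage. Where along the stretch does C2-C6 reach the midpoint of its change? C2-C6 reaches half of its change at 50% of the stretch of the path in which the bonds change. Turning again to C2 and C6, at 95% of the stretch of the path in which the bonds change the electronic energy at B3LYP-D3(BJ)/def2-SVP in the gas phase is 26.1 kcal/mol below the minimum at the reactant end of the path, with C2-C6 at 1.70 Å (bond order 0.94). At 95% of that stretch the path is not yet at its end: the energy there lies 18.6 kcal/mol above the minimum at the product end of the path. The step as a whole shows a reaction energy of -44.7 kcal/mol in electronic energy between the minima at the two ends of the path at B3LYP-D3(BJ)/def2-SVP in the gas phase. On the same geometries the more reliable ωB97M-V/def2-TZVP gives this step a reaction energy of -52.2 kcal/mol.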